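`[RhH:5]<-1(<-[CH2:3]=[CH:2]1[C@@H](c1cc(O)ccc1)/C=C/c1ccc(cc1)O)(<-[P:4](C(C)C)(C(C)C)C(C)C)(<-[C-]#[O+])<-[C-]#[O+]`

The triisopropylphosphine, the carbonyl ligands, the stereocentre beside C2, the styryl double bond and the phenol rings all stay in place across this step, and Rh5-C2 survives it as well. The step to be assessed is this one: `[RhH:5]<-1(<-[CH2:3]=[CH:2]1[C@@H](c1cc(O)ccc1)/C=C/c1ccc(cc1)O)(<-[P:4](C(C)C)(C(C)C)C(C)C)(<-[C-]#[O+])<-[C-]#[O+]>>[Rh:5](<-[C-]#[O+])(<-[C-]#[O+])([C@@H:2]([CH3:3])[C@@H](c1cc(O)ccc1)/C=C/c1ccc(cc1)O)<-[P:4](C(C)C)(C(C)C)C(C)C`

What happens here is a hydride shift from rhodium to the end carbon of a bound alkene. In the starting complex Rh5 carries triisopropylphosphine and two carbon monoxide ligands, and H5 and the side-on alkene C2-C3 complete its ligand set. By the drawing, C3-H5 forms, and Rh5-H5 and Rh5-C3 break. The alkene starts turned across the bond from Rh5 to H5 and must line up on the way. Behind the structures and energies stands a neural network potential, OrbMol v2.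

The forecaster had the drawing, the type of step and a note on the start, and no number. It reasoned that the alkene's turn about the metal would be paid on the climb, inside the barrier and not as a separate hurdle. Delivery to the terminal carbon left Rh5 on the substituted C2, whose branched group pressed against the large phosphine and the carbonyls, and this pushed its estimate above that of a simple linear insertion. Against that it set an electron-poor metal and the ease with which hydrogen moves, and it settled on a moderate barrier. It weighed the bonds gained against those lost and judged the step only modestly downhill, with a crowded secondary alkyl perhaps helped by a beta-agostic contact. It placed the saddle point fairly early yet compact, with the metal-hydride bond stretched only slightly and the new carbon-hydrogen bond still long.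

At the top, H5 lies between Rh5 and C3. Rh5-H5 is 1.56 Å at the outset and 1.62 Å at the top, and C3-H5 runs from 1.57 Å at the top to 1.09 Å at the finish. The guess for Rh5-H5 in the transition structure, 1.67 Å, was 0.05 Å too long, and on C3-H5 at the saddle the forecaster said 1.65 Å, which is 0.08 Å too long. At the top Rh5-C3 stands at 2.22 Å, while Rh5-C2 is 2.13 Å at the top. The angle C2-Rh5-H5 measures 74° at the top. C2-C3 is 1.40 Å at the outset, 1.44 Å at the top and 1.53 Å at the finish, and Rh5-P4 goes from 2.41 Å at the outset to 2.40 Å at the top.

OrbMol v2 imitates ωB97M-V/def2-TZVPD, and a small network trained at that level on similar steps corrected its electronic energies. The energies below stand on that corrected scale. Barriers start from the first minimum, in gas-phase electronic energy. The path climbs to a saddle point 18.4 kcal/mol above the start. The path was traced from a single initial conformer. The guess of 13.0 kcal/mol for the barrier came out 5.4 kcal/mol too low. Counted from the start, the final form is 6.2 kcal/mol lower, and the guess for the end minus the start, -6.0 kcal/mol, came out 0.2 kcal/mol too high. The energy profile also carries 24.6 kcal/mol for the reverse step. One arrangement of the ligands was computed, and the electronic energies hold no zero-point energy, while a hydrogen moves in this step.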